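Consider what sits on the reacting atoms in the step as drawn: `c1c(c(-n2c3nc(c(n3cc2Cl)CN(CC=C)C[CH:2]=[CH2:3])C(F)(F)F)c(cc1C)C)C.c1cc(ccc1F)[C:6]#[N+:8][O-:7]>>FC(F)(F)c1c(CN(CC=C)C[C@@H:2]2[O:7][N:8]=[C:6](c3ccc(F)cc3)[CH2:3]2)n2c(n(c(c2)Cl)-c2c(C)cc(cc2C)C)n1`. In the substrate, C3 is a terminal methylene carbon, and C2 bears one hydrogen and a methylene group linked to a tertiary amine nitrogen. That nitrogen also bears a second arm ending in a terminal alkene and a methylene group on a fused ring system, which carries a trifluoromethyl group, a chlorine and a trimethylphenyl ring. In the fluorophenyl nitrile oxide, C6 bears the fluorophenyl ring and is triply bonded to N8, which has a formal positive charge; O7 has the formal negative charge. As drawn, the step is a cycloaddition of a nitrile oxide to a terminal alkene.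

Between the two sides, C3-C6 and C2-O7 form. C3-C2 drops to a single bond, and C6-N8 runs from a triple bond in the reactant to a double bond in the product. The product has a new five-membered ring, and its second alkene arm is drawn unchanged.

Throughout, bond orders (Wiberg) and charges come from GFN2-xTB. Several questions are open. Are the two new bonds equally long at the transition state? How far has each of them formed there, and what has become of the bonds present in the reactants? Which partner gives up charge? How large is the barrier, and where does the step end? A neural network potential named OrbMol v2 gave both energies and geometries. The potential was built to copy ωB97M-V with def2-TZVPD. A small network trained on related steps at the potential's target DFT level corrected geometries and energies alike.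

The saddle point shows a C3-C6 separation of 2.16 Å and C2-O7 at 2.30 Å at the saddle point. Set beside these stand a C3-C6 distance of 1.50 Å at the end of the path and a C2-O7 distance of 1.44 Å at the path's product end. The two new bonds carry a bond order of 0.28 for C3-C6 at the transition state and a bond order of 0.18 for C2-O7. Of the bonds present in the reactants, the computation finds a bond order of 1.68 for C3-C2, a bond order of 2.06 for C6-N8 and a bond order of 1.35 for N8-O7. Between the partners, the substrate has given up electron density at the saddle point, and the fluorophenyl nitrile oxide has taken up electron density at the saddle point.

For the energies, barriers are counted from the separated molecules, in gas-phase electronic energy. The calculation gives the step a barrier that comes to 4.8 kcal/mol. For the two sides, the computed result is an energy of reaction of -60.0 kcal/mol between the separate, relaxed molecules of the two sides. One starting conformer lies behind the barrier.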